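Notes to self, for later. Start at the reactant end, with the two molecules on the left of the drawing and the whole step written out: `C[C:7](C)=[S+:8][O-:4].CC[C:6]#[C:9]C(=O)OC>>CC[C:6]1=[C:9](C(=O)OC)[O:4][S:8][C:7]1(C)C`.

The step drawn here, read from left to right, is a 1,3-dipolar cycloaddition of a sulfine (a thiocarbonyl oxide) to an alkyne.

Left side, then. The sulfine is `C[C:7](C)=[S+:8][O-:4]`. C7 carries two methyl groups and a double bond to S8; S8 bears the plus sign of the drawing, and O4, bonded to S8, bears the minus sign. So the chain C7, S8, O4 has a carbon at one end and an oxygen at the other. The alkyne is `CC[C:6]#[C:9]C(=O)OC`. Its triple bond runs between C6 and C9, with an ethyl group on C6 and a methyl ester group on C9.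

Right side. The product, `CC[C:6]1=[C:9](C(=O)OC)[O:4][S:8][C:7]1(C)C`, is drawn with a ring of five atoms. Walking round it gives C6, C9, O4, S8, C7 and back to C6. Note which end goes where: C7 is bonded to C6, the carbon with the ethyl group, and O4 is bonded to C9, the carbon with the ester group. The plus and minus signs are gone from the drawing.

Bookkeeping, atom by atom. Two bonds form, C7-C6 and O4-C9. C7-S8 drops to a single bond. C6-C9 is triple on the left and double on the right, and it stays in the ring. In the product C7 holds its two methyl groups, S8 and C6. The ethyl group, the ester group and the methyl groups are drawn the same on both sides.

What is open? Where on the path does the transition state lie? How high does it stand? And do C7-C6 and O4-C9 change together or one after the other?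

Conventions for these notes: energies are given in electronic energy at B3LYP-D3(BJ)/def2-SVP in the gas phase, unless something else is named, and a barrier is counted from the complex of the two partners. The charges are IAO charges and the bond orders are of Wiberg's kind, in the IAO basis.

Now along the path. There are two gaps to look at, C7 to C6 and O4 to C9: 3% into the stretch of the path in which the bonds change, the electronic energy at B3LYP-D3(BJ)/def2-SVP in the gas phase stands at 13.7 kcal/mol above the complex of the two partners; C7-C6 is 2.65 Å long (bond order 0.06), O4-C9 is 2.53 Å long (0.06).

Next, the saddle point, where the reacting atoms form a ring of five atoms. The transition state lies at 39% of the stretch of the path in which the bonds change. Judged by how far the bond changes have come, the transition state is early. The climb to it comes out as a barrier of 22.1 kcal/mol in electronic energy above the complex of the two partners at B3LYP-D3(BJ)/def2-SVP in the gas phase. Right beside it stands a barrier of 29.2 kcal/mol in electronic energy above the complex of the two partners at ωB97M-V/def2-TZVP//B3LYP-D3(BJ)/def2-SVP in the gas phase.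

And the timing of the two new bonds? Along the path the bonds change in one stage. Bond by bond: C7-C6 is half changed at 46% of the stretch of the path in which the bonds change, and O4-C9 is half changed at 58% of that stretch.

Then the same two gaps once more: 51% into the stretch of the path in which the bonds change, the electronic energy at B3LYP-D3(BJ)/def2-SVP in the gas phase stands at 19.8 kcal/mol above the complex of the two partners; C7-C6 is 2.01 Å long (bond order 0.57), O4-C9 is 2.05 Å long (0.42).

The point at 51% of that stretch is not the path's end: its energy stands 69.9 kcal/mol above the minimum at the product end of the path. The step has a reaction energy in electronic energy between the minima at the two ends of the path at B3LYP-D3(BJ)/def2-SVP in the gas phase that comes to -50.1 kcal/mol. Oxidised sulfur needs a larger basis than def2-SVP. B3LYP-D3(BJ)/def2-SVP puts this step's reaction energy too low: on the same geometries ωB97M-V/def2-TZVP gives -42.3 kcal/mol.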